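What did the forecaster think on seeing `C[CH:9](C)[O:5][CH:2](CN)[OH:7]` beside `NC[CH:2]=[O:5]` and `C[CH:9](C)[OH:7]`? The forecaster pictured a saturated carbon, not a hydrogen, handed from one oxygen to another within a small ring. It reasoned that such a carbon would have to be partly bound to two oxygens at once, and that it would have no lone pair to ease the transfer. The forecaster argued that this should make the step costly. It reasoned that the two methyl groups on the migrating carbon would let it flatten and carry positive charge, and that this would soften the cost. The forecaster concluded that the barrier should be high but not prohibitive. On geometry, the forecaster expected the migrating carbon to hold both oxygens at long and about equal distances. It thought that the bond from the hydroxyl oxygen to the old acetal carbon would be stretched substantially but not severed, since it pictured the carbonyl forming as the alkyl group transfers. With all three bonds expected to be comparably advanced, the forecaster judged that the transition state would be central.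

What can be read off the drawings without any number? In the reactant C9 is bonded to O5, and C2 carries both O5 and O7. In the products C9 is bonded to O7, and C2 keeps O5 alone. So C9-O7 forms, C9-O5 breaks and O7-C2 breaks, while C2-O5 rises to a double bond. The four atoms C9, O5, C2 and O7 form a ring of four at the transition state.

Where do the atoms stand at the saddle point? The calculation gives lengths of 2.22 Å for C9-O7 and 2.42 Å for C9-O5 and 1.59 Å for O7-C2 at the transition state. Of the two contacts of the migrating carbon, C9-O5 at the transition state, 2.42 Å, is longer than C9-O7, 2.22 Å.

Distances alone do not tell how much bonding is left, and for that a definition has to be fixed: bond orders are Wiberg bond orders in the IAO basis and charges are IAO charges, at B3LYP-D3(BJ)/def2-SVP on the data set's geometries. The calculation gives C9-O7 with a bond order of 0.31 at the transition state, C9-O5 with a bond order of 0.22 and O7-C2 with a bond order of 0.70. The future carbonyl appears as C2-O5 with a bond order of 1.32. How far has each bond come? On the two breaking bonds: C9-O5 has made 76% of its change in bond order, and O7-C2 has made 28% of its change in bond order. On the forming bond: C9-O7 has made 32% of its change in bond order. The bonds are thus less evenly advanced than the forecaster expected, with C9-O5 ahead of the others. As an average, the three forming and breaking bonds have made 45% of their change in bond order on average, and the calculation gives a synchronicity of 0.66 at the transition state.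

Is there charge on the migrating carbon? The calculation finds a charge of 0.17 e on C9 at the transition state and a charge of -0.64 e on O5.

Now the energies, and here it has to be known what is being counted: unless something else is named, an energy here is an electronic energy at B3LYP-D3/TZVP in the gas phase, and a barrier is counted from the reactant as the data set optimised it on its own. Bond orders and charges are ours, at B3LYP-D3(BJ)/def2-SVP on the geometries of the RGD1 data set; the energies are that set's own, at B3LYP-D3/TZVP; the set assigned the saddle point to this reaction with a trained classifier, and it reports no path followed from it at a DFT level. How high is the climb? The calculation gives a barrier in electronic energy at B3LYP-D3/TZVP in the gas phase (above the reactant as the data set optimised it on its own) that comes to 69.4 kcal/mol. What separates the two sides? The calculation gives a reaction energy of 8.8 kcal/mol in electronic energy at B3LYP-D3/TZVP in the gas phase (between the molecules of the two sides, each as the data set optimised it on its own). For the way back it gives a reverse barrier in electronic energy at B3LYP-D3/TZVP in the gas phase (above the separate products, each as the data set optimised it on its own) that comes to 60.6 kcal/mol.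

Item by item, then. On the barrier: the blind forecast of 58.0 kcal/mol for the barrier in electronic energy at B3LYP-D3/TZVP in the gas phase (above the reactant as the data set optimised it on its own) was 11.4 kcal/mol too low. On the breaking bond at the migrating carbon: the blind forecast of 2.05 Å for C9-O5 at the transition state was 0.37 Å too short. On the other breaking bond: the forecast of 1.85 Å for O7-C2 was 0.26 Å too long. On the position of the saddle point: the blind forecast that the transition state would be central holds: the transition state is central.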